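Let us begin with what the forecaster could see: the two structures, the bonds that change, the level, the medium and the question put to it. Every energy, length and charge of the calculation stayed hidden from it. We have the same drawing in front of us, so we put it on the board.

The step reads `C1CC[CH:3]=[N+:5]([O-:7])C1.FC(F)(F)OC[C:4]#[CH:8]>>FC(F)(F)OC[C:4]1=[CH:8][O:7][N:5]2CCCC[C@@H:3]21`.

As drawn, from left to right, this step is a 1,3-dipolar cycloaddition of a nitrone to an alkyne.

Partner A is `[O-:7][N+:5]1=[CH:3]CCCC1`, which bears C3, N5 and O7, and partner B is `[CH:8]#[C:4]COC(F)(F)F`, which bears C4 and C8.

Let us read the drawing slowly. In partner A, C3 carries one hydrogen and is double bonded to N5, and both atoms belong to a six-membered ring. N5 bears the formal positive charge and O7 the formal negative one. In partner B, C8 carries the terminal hydrogen, while C4 carries a methylene linked through an oxygen to the trifluoromethyl group. Across the arrow, two bonds form, C3-C4 and O7-C8, so a new ring of five atoms appears: C3, C4, C8, O7 and N5. That ring shares C3 and N5 with the old six-membered ring. C3-N5 drops to a single bond, and C4-C8 goes from triple to double as drawn.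

Now we follow the forecaster through this drawing. The forecaster reasoned that the saturated arm on C4 would hardly perturb the alkyne. It concluded that partner B should behave like a simple, unactivated terminal alkyne. The forecaster thought that the nitrone's ring would help by holding it in the geometry needed for addition. With an alkyne of so little polarization, the two new bonds should form fairly synchronously, though they should not be identical. The forecaster argued that C3-C4 should be the longer forming bond because it would join two substituted carbons. The forecaster expected O7-C8, reaching the terminal carbon, to be somewhat shorter. The forecaster judged the step strongly exothermic, since a triple bond would become a double bond inside a stabilized five-membered ring. That release of energy should push the transition state toward the reactant side, so an early transition state was what the forecaster expected. The forecaster inferred the height of the barrier from the pairing of an unactivated nitrone with an unactivated alkyne, counting from the weakly bound complex.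

That is the reasoning, and we now turn to the calculation. We write one thing on the board now: the setting, unless another is named: free energy (harmonic, 1 M), PBE0-D3(BJ)/def2-TZVP//B3LYP-D3(BJ)/def2-SVP, the gas phase, with a barrier measured from the complex of the two partners.

We begin with the overall balance of the step, where the calculation has a reaction energy that comes to -36.9 kcal/mol between the minima at the two ends of the path, in free energy (harmonic, 1 M) at PBE0-D3(BJ)/def2-TZVP//B3LYP-D3(BJ)/def2-SVP in the gas phase. The climb to the saddle point comes out as a 19.2 kcal/mol barrier above the complex of the two partners, in free energy (harmonic, 1 M) at PBE0-D3(BJ)/def2-TZVP//B3LYP-D3(BJ)/def2-SVP in the gas phase. The blind forecast of 22.0 kcal/mol for the barrier in free energy (harmonic, 1 M) above the complex of the two partners at PBE0-D3(BJ)/def2-TZVP//B3LYP-D3(BJ)/def2-SVP in the gas phase turned out 2.8 kcal/mol too high.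

Next we look at the saddle point itself, one new contact at a time. On the carbon-carbon side we write down C3-C4 at 1.52 Å at the product end of the path, set against C3-C4 at 2.36 Å at the transition state. The forecast of 2.28 Å for C3-C4 turned out 0.08 Å too short, which counts as a hit. For the carbon-oxygen contact the optimised structure gives O7-C8 at 1.35 Å at the product end of the path, and beside it O7-C8 at 1.89 Å at the transition state. The forecast of 2.18 Å for O7-C8 turned out 0.29 Å too long.

How much of the change in bonding is done at the saddle point? For that question, the bond orders are of Wiberg's kind, in the IAO basis and the charges are IAO charges, at B3LYP-D3(BJ)/def2-SVP. The two new contacts carry a bond order of 0.28 for C3-C4 at the transition state and a bond order of 0.44 for O7-C8. Inside the partners the computed structure has a bond order of 1.43 for C3-N5, a bond order of 2.41 for C4-C8 and a bond order of 1.17 for O7-N5.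

Charge moves between the molecules as well: partner A has given up 0.15 e of charge at the transition state, and partner B has taken up 0.15 e of charge at the transition state. On the nitrone's oxygen we note a charge of -0.55 e on O7 at the reactant end of the path, set against a charge of -0.40 e on O7 at the transition state. On the substituted alkyne carbon we note a charge of -0.08 e on C4 at the reactant end of the path, set against a charge of -0.18 e on C4 at the transition state.

Last on the board comes the position of the saddle point along the path. C3-C4 has made 29% of its change in bond order, and O7-C8 has made 38% of its change in bond order. On average the two forming bonds stand at 34% of their change in bond order. The blind forecast that the transition state would be early holds: the transition state is early.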